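The bonds to be made and broken in `C[C:3]#[N+:4][CH-:2]/[CH:6]=[C:9](/c1ccc(Cl)cc1)[CH3:7]>>C/[CH:3]=[N:4]/[CH:2]=[CH:6]\[C:9](c1ccc(Cl)cc1)=[CH2:7]` are H7-C3, which forms, and H7-C7, which breaks. The step drawn here, read from left to right, is a [1,6] shift of hydrogen from a methyl group, cis to the dipole on the far carbon of the vinyl group, to the nitrile carbon of a C-vinyl nitrile ylide, giving a 2-azatriene. The reactant `C[C:3]#[N+:4][CH-:2]/[CH:6]=[C:9](\[CH3:7])c1ccc(Cl)cc1` carries a formal positive charge on N4 and a formal negative charge on C2. N4 is joined to C3 by a triple bond and to C2 by a single bond. C3 bears a methyl group besides N4 and holds no hydrogen. C2 bears one hydrogen and is joined to C6. C6, also with one hydrogen, is doubly bonded to C9. C9 carries the para-chlorophenyl group and the methyl group whose carbon is C7, and H7 is one of the three hydrogens on C7. The product `[CH2:7]=[C:9](/[CH:6]=[CH:2]\[N:4]=[CH:3]\C)c1ccc(Cl)cc1` is a neutral molecule with no formal charges. The former H7 now stands on C3, which bears the methyl group and this hydrogen and is doubly bonded to N4. C7 has become a methylene end with two hydrogens. C7-C9 rises to a double bond, C6-C2 rises to a double bond, and C9-C6 drops to a single bond. Geometries from B3LYP-D3(BJ)/def2-SVP; on them electronic energies in the gas phase, barriers from the reactant at its lowest located minimum. This step's barrier reads 15.4 kcal/mol at M06-2X/def2-TZVP and 13.9 kcal/mol at ωB97M-V/def2-TZVP, a move by -1.5 kcal/mol. Among the 166 steps of its class computed alike the median move is -1.0 kcal/mol; between -1.5 kcal/mol and -0.7 kcal/mol lie eight of ten: this step lies at the lower edge of that span. Take what M06-2X/def2-TZVP gives for the barrier of a next step computed alike, add the class's median, and the result estimates the ωB97M-V/def2-TZVP barrier within an allowance of 0.5 kcal/mol: in the class itself that held for eight of ten or more of the steps. With no median added, this step's two barriers, 15.4 kcal/mol and 13.9 kcal/mol, are 1.5 kcal/mol apart; with the median added the sum reads 14.4 kcal/mol and misses by 0.5 kcal/mol: within the allowance. This step is itself among the 166 steps counted.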